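The bonds to make and break stand in `COC[C:5]#[N+:2][CH-:7][C:9](C)=[C:8](C)[CH3:4]>>COC/[CH:5]=[N:2]/[CH:7]=[C:9](/C)[C:8](C)=[CH2:4]`: H4-C4 breaks and H4-C5 forms. The step drawn here, read from left to right, is a [1,6] shift of hydrogen from a methyl group, cis to the dipole on the far carbon of the vinyl group, to the nitrile carbon of a C-vinyl nitrile ylide, giving a 2-azatriene. The hydrogen H4 starts on the methyl carbon C4, which is attached to C8, and ends on C5, the carbon that carries the methoxymethyl group. In the same step C4-C8 rises to a double bond, C9-C7 rises to a double bond, C8-C9 drops to a single bond and N2-C5 drops from a triple to a double bond. As drawn, N2 has a formal positive charge and C7 a formal negative charge, and in the product both atoms are neutral.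

Anyone planning around this step has a few plain questions. How high is the climb to the saddle point? How much does the figure move with the kind of energy quoted, with the method and with the medium?

Unless something else is named, barriers are counted from the reactant at its lowest located minimum and given in electronic energy, in the gas phase, at ωB97M-V/def2-TZVP//B3LYP-D3(BJ)/def2-SVP. On that footing the calculation finds a barrier that comes to 15.0 kcal/mol in electronic energy above the reactant at its lowest located minimum at ωB97M-V/def2-TZVP//B3LYP-D3(BJ)/def2-SVP in the gas phase. Next on the ladder stands a barrier that comes to 12.9 kcal/mol in electronic energy with zero-point energy above the reactant at its lowest located minimum at ωB97M-V/def2-TZVP//B3LYP-D3(BJ)/def2-SVP in the gas phase.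

The enthalpy of activation is the difference in enthalpy between the saddle point and the reactant, the heat needed to get there at constant pressure, with entropy left out of the count. The same saddle point carries a barrier that comes to 11.9 kcal/mol in enthalpy above the reactant at its lowest located minimum at ωB97M-V/def2-TZVP//B3LYP-D3(BJ)/def2-SVP in the gas phase. The harmonic treatment brings a barrier that comes to 15.4 kcal/mol in free energy (harmonic, 1 atm) above the reactant at its lowest located minimum at ωB97M-V/def2-TZVP//B3LYP-D3(BJ)/def2-SVP in the gas phase, and the low modes after Grimme bring a barrier that comes to 14.3 kcal/mol in free energy (low modes after Grimme, 1 atm) above the reactant at its lowest located minimum at ωB97M-V/def2-TZVP//B3LYP-D3(BJ)/def2-SVP in the gas phase. Changing the standard state gives a barrier that comes to 15.4 kcal/mol in free energy (harmonic, 1 M) above the reactant at its lowest located minimum at ωB97M-V/def2-TZVP//B3LYP-D3(BJ)/def2-SVP in the gas phase and a barrier that comes to 14.3 kcal/mol in free energy (low modes after Grimme, 1 M) above the reactant at its lowest located minimum at ωB97M-V/def2-TZVP//B3LYP-D3(BJ)/def2-SVP in the gas phase. A second reading comes from the level of the geometries: at B3LYP-D3(BJ)/def2-SVP in the gas phase, electronic energy with zero-point energy in place of electronic energy lowers the barrier, counted from the reactant at its lowest located minimum, by 2.1 kcal/mol; at B3LYP-D3(BJ)/def2-SVP in the gas phase, enthalpy in place of electronic energy lowers the barrier, counted from the reactant at its lowest located minimum, by 3.1 kcal/mol.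

Now hold the structures still and swap the method. One set of structures, the saddle point and the minima on both sides as optimised at B3LYP-D3(BJ)/def2-SVP, gives a barrier in electronic energy above the reactant at its lowest located minimum in the gas phase of 12.0 kcal/mol at B3LYP-D3(BJ)/def2-SVP, 13.6 kcal/mol at B3LYP-D3(BJ)/def2-TZVP, 10.6 kcal/mol at PBE0-D3(BJ)/def2-SVP, 12.3 kcal/mol at ωB97X-D/def2-SVP and 15.0 kcal/mol at ωB97M-V/def2-TZVP. For the basis set, in electronic energy in the gas phase, the change from B3LYP-D3(BJ)/def2-SVP to B3LYP-D3(BJ)/def2-TZVP//B3LYP-D3(BJ)/def2-SVP raises the barrier, counted from the reactant at its lowest located minimum, by 1.6 kcal/mol. With a change of functional, in electronic energy in the gas phase, the change from B3LYP-D3(BJ)/def2-SVP to PBE0-D3(BJ)/def2-SVP//B3LYP-D3(BJ)/def2-SVP lowers the barrier, counted from the reactant at its lowest located minimum, by 1.4 kcal/mol, and in electronic energy in the gas phase, the change from B3LYP-D3(BJ)/def2-SVP to ωB97X-D/def2-SVP//B3LYP-D3(BJ)/def2-SVP moves the barrier, counted from the reactant at its lowest located minimum, by 0.3 kcal/mol: the two values count as about the same.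

Last comes the medium, with two continuum models for each of two solvents. Starting with the first solvent, going from the gas phase to a conductor-like polarizable continuum model of acetonitrile at B3LYP-D3(BJ)/def2-SVP, in electronic energy, raises the barrier, counted from the reactant at its lowest located minimum, by 1.3 kcal/mol, and going from the gas phase to the SMD (solvation model based on density) continuum model of acetonitrile at B3LYP-D3(BJ)/def2-SVP, in electronic energy, raises the barrier, counted from the reactant at its lowest located minimum, by 1.9 kcal/mol. The other solvent completes the comparison: going from the gas phase to the SMD (solvation model based on density) continuum model of toluene at B3LYP-D3(BJ)/def2-SVP, in electronic energy, raises the barrier, counted from the reactant at its lowest located minimum, by 1.1 kcal/mol, and going from the gas phase to a conductor-like polarizable continuum model of toluene at B3LYP-D3(BJ)/def2-SVP, in electronic energy, moves the barrier, counted from the reactant at its lowest located minimum, by 0.7 kcal/mol: the two values count as about the same.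

Where does the step lead? The hydrogen now sits on C5 in `C=C(C)/C(C)=C\N=C\COC`. The path ends with a reaction energy of -18.5 kcal/mol in electronic energy between the minima at the two ends of the path at B3LYP-D3(BJ)/def2-SVP in the gas phase. The step closes with a reaction energy of -24.3 kcal/mol in electronic energy between the minima at the two ends of the path at ωB97M-V/def2-TZVP//B3LYP-D3(BJ)/def2-SVP in the gas phase.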